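Question: for the addition of `[O-][N+]#CBr` to `O=C1C=C(Cl)CCC1`, describe which bonds change, where on the path the transition state lies, and how high the barrier is.

The structures as drawn give the starting material for the answer. With labels, the first partner is `Br[C:4]#[N+:5][O-:9]`. It is a chain of three reacting atoms, C4, N5 and O9. C4 carries the bromine atom, N5 carries a formal positive charge and O9 a formal negative charge. The other partner, `O=C1CCC[C:3](Cl)=[CH:6]1`, is a six-membered carbon ring with a ketone group. C6 bears one hydrogen atom and sits next to the carbonyl carbon. C3 bears the chlorine atom and is joined on its other side to a methylene group of the ring.

The product is `O=C1CCC[C@@:3]2(Cl)[O:9][N:5]=[C:4](Br)[C@@H:6]12`. Two bonds form: C4-C6 is a new bond between the two carbon ends, and O9-C3 is a new bond from the oxygen end to the carbon that holds chlorine. C6-C3 drops to a single bond. C4-N5, drawn triple in the reactant, is drawn double in the product. The reacting atoms at the transition state make a ring of five atoms, and in the product the chlorine atom on C3 and the bromine atom on C4 are both kept.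

Three things remain open. Is there an intermediate on the way? Where on the path does the transition state come? How high is the barrier?

On the course of the reaction, the path runs in one stage. A convention is needed for the energies: what follows is electronic energy at B3LYP-D3(BJ)/def2-SVP in the gas phase wherever nothing else is named, with each barrier counted from the complex of the two partners. For the bonds, the bond orders are of Wiberg's kind, in the IAO basis.

The place to look at on the climb is the pair of gaps that must close, carbon to carbon and oxygen to carbon. In the computed path, 26% into the stretch of the path in which the bonds change, the electronic energy at B3LYP-D3(BJ)/def2-SVP in the gas phase stands at 15.5 kcal/mol above the complex of the two partners; C4-C6 is 2.23 Å long (bond order 0.24), O9-C3 is 2.38 Å long (0.18).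

Where is the top from here? According to the calculation, the transition state comes at 30% of the stretch of the path in which the bonds change, and judged by how far the bond changes have come, the transition state is early. The height of the saddle point comes out as a barrier of 15.7 kcal/mol in electronic energy above the complex of the two partners at B3LYP-D3(BJ)/def2-SVP in the gas phase. A single-point energy on the same geometry yields a barrier of 18.5 kcal/mol in electronic energy above the complex of the two partners at ωB97M-V/def2-TZVP//B3LYP-D3(BJ)/def2-SVP in the gas phase.

How far along the path does each new bond reach the middle of its change? For the carbon-carbon contact, C4-C6 is half changed at 42% of the stretch of the path in which the bonds change. For the oxygen-carbon contact, O9-C3 is half changed at 57% of that stretch.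

What remains is the product side of the path, where the same two distances and their bond orders are the things to read, along with the energy relative to the starting complex. On that side, 75% into the stretch of the path in which the bonds change, the electronic energy at B3LYP-D3(BJ)/def2-SVP in the gas phase stands at 9.9 kcal/mol below the complex of the two partners; C4-C6 is 1.62 Å long (bond order 0.89), O9-C3 is 1.89 Å long (0.64).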